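The drawn reaction is `C/[CH:6]=[CH:1]/[CH2:8][O:5]/[CH:3]=[CH:2]\Oc1ccccc1>>C[C@@H:6]([CH:1]=[CH2:8])[C@H:2](Oc1ccccc1)[CH:3]=[O:5]`. A phenoxy group sits on C2, the carbon of the vinyl ether that is bonded to C3, and C3 carries O5. A methyl group sits on C6, and C8 is a methylene end joined to O5 and C1. As drawn, from left to right, this step is a Claisen-type [3,3]-sigmatropic rearrangement of an allyl vinyl or allyl aryl ether, sulfide or amine. C2-C6 forms and O5-C8 breaks. C3-O5 rises to a double bond, C8-C1 rises to a double bond, C2-C3 drops to a single bond and C1-C6 drops to a single bond. The product carries an aldehyde group at C3 and a vinyl group on C6.

The forecaster reasoned that the oxygen donor on C2 should stabilise partial positive character that it mistakenly took to develop on the enol-ether fragment, which in a Claisen rearrangement normally takes on partial negative, enolate-like character. It reasoned that this supposed stabilisation should bring the barrier below that of a bare allyl vinyl ether. The forecaster judged that the methyl group on C6 would have a small and slightly unfavourable net effect. The forecaster argued that trading a carbon-carbon pi bond and a carbon-oxygen sigma bond for a carbon-oxygen pi bond and a carbon-carbon sigma bond should make the step clearly exothermic.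

How high, then, is the barrier? What follows is electronic energy at ωB97M-V/def2-TZVP on geometries from B3LYP-D3(BJ)/def2-SVP in the gas phase, with each barrier counted from the reactant at its lowest located minimum, wherever nothing else is named. The calculation arrives at a barrier that comes to 31.9 kcal/mol above the reactant at its lowest located minimum, in electronic energy at ωB97M-V/def2-TZVP//B3LYP-D3(BJ)/def2-SVP in the gas phase. The blind forecast of 27.0 kcal/mol for the barrier in electronic energy above the reactant at its lowest located minimum at ωB97M-V/def2-TZVP//B3LYP-D3(BJ)/def2-SVP in the gas phase proved 4.9 kcal/mol too low.

That figure is one of several for the same saddle point. With zero-point energy the step shows a barrier that comes to 30.3 kcal/mol above the reactant at its lowest located minimum, in electronic energy with zero-point energy at ωB97M-V/def2-TZVP//B3LYP-D3(BJ)/def2-SVP in the gas phase. The enthalpy of activation is the enthalpy of the saddle point minus that of the reactant, which is the electronic difference with zero-point and thermal terms included. Enthalpy brings a barrier that comes to 29.9 kcal/mol above the reactant at its lowest located minimum, in enthalpy at ωB97M-V/def2-TZVP//B3LYP-D3(BJ)/def2-SVP in the gas phase. Free energy comes next, with a barrier that comes to 31.5 kcal/mol above the reactant at its lowest located minimum, in free energy (low modes after Grimme, 1 M) at ωB97M-V/def2-TZVP//B3LYP-D3(BJ)/def2-SVP in the gas phase.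

The geometries can also be kept while the level changes. On the geometries optimised at B3LYP-D3(BJ)/def2-SVP, the saddle point's and those of the minima on both sides, the barrier in electronic energy above the reactant at its lowest located minimum in the gas phase comes to 25.0 kcal/mol at B3LYP-D3(BJ)/def2-SVP, 31.0 kcal/mol at ωB97X-D/6-311+G(d,p), 33.1 kcal/mol at ωB97X-D/def2-SVP, 32.3 kcal/mol at ωB97X-D/def2-TZVP and 31.9 kcal/mol at ωB97M-V/def2-TZVP.

Continuum models of two solvents come last. For the first solvent, going from the gas phase to a conductor-like polarizable continuum model of acetonitrile at B3LYP-D3(BJ)/def2-SVP, in electronic energy, lowers the barrier, counted from the reactant at its lowest located minimum, by 1.8 kcal/mol. For the second, going from the gas phase to a conductor-like polarizable continuum model of toluene at B3LYP-D3(BJ)/def2-SVP, in electronic energy, moves the barrier, counted from the reactant at its lowest located minimum, by 0.9 kcal/mol: the two values count as about the same.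

The path ends at the product. The calculation records a reaction energy of -15.0 kcal/mol between the minima at the two ends of the path, in electronic energy at ωB97M-V/def2-TZVP//B3LYP-D3(BJ)/def2-SVP in the gas phase. The step reaches a reaction energy of -19.5 kcal/mol between the reactant and the product, each at its lowest located minimum, in electronic energy at ωB97M-V/def2-TZVP//B3LYP-D3(BJ)/def2-SVP in the gas phase. The blind forecast of -19.0 kcal/mol for the reaction energy in electronic energy between the reactant and the product, each at its lowest located minimum at ωB97M-V/def2-TZVP//B3LYP-D3(BJ)/def2-SVP in the gas phase proved 0.5 kcal/mol too high, which counts as a hit.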